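`C[C:7]([CH3:5])=[C:1](C)[N-:3][N+:10]#[C:2]c1ccco1`

Start with the groups, and you will see what surrounds the reacting atoms: a furan ring sits on C2, a methyl group sits on C1, and C7 carries two methyl groups, one of which is C5. The reaction as drawn is `C[C:7]([CH3:5])=[C:1](C)[N-:3][N+:10]#[C:2]c1ccco1>>C[C:7](=[CH2:5])/[C:1](C)=[N:3]\[N:10]=[CH:2]\c1ccco1`.

As drawn, from left to right, this step is a [1,6] shift of hydrogen from a methyl group, cis to the dipole on the far carbon of the vinyl group, to the nitrile carbon of an N-vinyl nitrile imine, giving an azine.

This shift is one of two rival steps of this nitrile imine, and this calculation does not show it to beat the other, ring closure to a 4H-pyrazole.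

What do you have on the left? A chain runs from C7 through C1, N3 and N10 to C2, with a double bond between C7 and C1, a negative charge on N3, a positive charge on N10 and a triple bond from N10 to C2. And on the right? You have an open chain with no formal charges: C5 is a methylene end, C7 carries one methyl group, and C2 carries the former H5 beside the furan ring. Which bonds to hydrogen change? H5-C2 forms and H5-C5 breaks, and H5 passes from C5 to C2. What happens along the chain? C5-C7 rises to a double bond, C7-C1 drops to a single bond, and C1-N3 rises to a double bond. You will also see N10-C2 drawn as a triple bond on the left and as a double bond on the right.

One set of geometries, optimised at B3LYP-D3(BJ)/def2-SVP, serves both levels; by reaction energy is meant the difference between the reactant and the product, each at its lowest located minimum; the comparison is of electronic energies in the gas phase.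

For this step the calculation gives a reaction energy of -20.0 kcal/mol at B3LYP-D3(BJ)/def2-SVP and of -27.2 kcal/mol at ωB97M-V/def2-TZVP, a shift of -7.2 kcal/mol.

In this class, with 99 steps counted, the median shift is -7.2 kcal/mol, with eight of ten between -8.6 kcal/mol and -5.9 kcal/mol; this step is among those counted and lies inside that span.

For a further step in this class, take 7.2 kcal/mol off the value at B3LYP-D3(BJ)/def2-SVP, and the result estimates that step's reaction energy at ωB97M-V/def2-TZVP, give or take 1.4 kcal/mol, that span's farthest reach from its median; it is the shift's spread that the margin measures: how near either level comes to the true value is another matter.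

On this step -20.0 kcal/mol less 7.2 kcal/mol gives -27.2 kcal/mol, which is the value computed at ωB97M-V/def2-TZVP to the tenth; the rule aside, 7.2 kcal/mol separates the value at B3LYP-D3(BJ)/def2-SVP from the value at ωB97M-V/def2-TZVP.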